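`[CH2:5]=[N+:6]=[N-:8].c1cncc(C[C:9]#[CH:1])c1`

The ring in which the bonds change has five atoms at the saddle point, C5, N6, N8, C9 and C1, and they come from the two molecules of `[CH2:5]=[N+:6]=[N-:8].c1cncc(C[C:9]#[CH:1])c1>>c1cncc(C[C:9]2=[CH:1][CH2:5][N:6]=[N:8]2)c1`.

C5 is the carbon of `[CH2:5]=[N+:6]=[N-:8]`, bonded to N6, and N8 is the terminal nitrogen of that chain. C9 and C1 are the two carbons of the triple bond in `[CH:1]#[C:9]Cc1cccnc1`. C1 bears a hydrogen, and C9 bears the methylene link to the pyridine ring. Two bonds form, C5-C1 and N8-C9. C5-N6 drops to a single bond. C1-C9 is drawn triple on the left and double in `C1=C(Cc2cccnc2)N=NC1`. As drawn, from left to right, this step is a 1,3-dipolar cycloaddition of a diazo compound to an alkyne.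

At which level was this geometry found? The saddle point and the minima on both sides were optimised at B3LYP-D3(BJ)/def2-SVP, and every other level here is a single point on those structures. Unless something else is named, an energy here is an electronic energy at B3LYP-D3(BJ)/def2-SVP in the gas phase and a barrier is counted from the separated molecules.

What does each of the other levels do to the barrier of this one saddle point? Start with the pair of levels that share one functional. In electronic energy in the gas phase, the change from B3LYP-D3(BJ)/def2-SVP to M06-2X/6-31G(d)//B3LYP-D3(BJ)/def2-SVP raises the barrier, counted from the separated molecules, by 1.3 kcal/mol. The calculation then takes the second of the pair: in electronic energy in the gas phase, the change from B3LYP-D3(BJ)/def2-SVP to M06-2X/def2-TZVP//B3LYP-D3(BJ)/def2-SVP raises the barrier, counted from the separated molecules, by 4.7 kcal/mol.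

What of the next pair, which also shares a functional? In electronic energy in the gas phase, the change from B3LYP-D3(BJ)/def2-SVP to PBE0-D3(BJ)/def2-SVP//B3LYP-D3(BJ)/def2-SVP moves the barrier, counted from the separated molecules, by 0.9 kcal/mol: the two values count as about the same. For the second of this pair, in electronic energy in the gas phase, the change from B3LYP-D3(BJ)/def2-SVP to PBE0-D3(BJ)/def2-TZVP//B3LYP-D3(BJ)/def2-SVP moves the barrier, counted from the separated molecules, by 0.6 kcal/mol: the two values count as about the same.

One level remains, with a functional and a basis set of its own. In electronic energy in the gas phase, the change from B3LYP-D3(BJ)/def2-SVP to ωB97X-D/6-311+G(d,p)//B3LYP-D3(BJ)/def2-SVP raises the barrier, counted from the separated molecules, by 3.6 kcal/mol.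

How high is the barrier itself at each level, taken in the same order? In the calculation, one set of structures, the saddle point and the minima on both sides as optimised at B3LYP-D3(BJ)/def2-SVP, gives a barrier in electronic energy above the separated molecules in the gas phase of 13.1 kcal/mol at B3LYP-D3(BJ)/def2-SVP, 14.4 kcal/mol at M06-2X/6-31G(d), 17.8 kcal/mol at M06-2X/def2-TZVP, 12.2 kcal/mol at PBE0-D3(BJ)/def2-SVP, 13.7 kcal/mol at PBE0-D3(BJ)/def2-TZVP and 16.7 kcal/mol at ωB97X-D/6-311+G(d,p).

What reaction energy goes with each level? The series opens with a -56.6 kcal/mol reaction energy in electronic energy between the separate, relaxed molecules of the two sides at B3LYP-D3(BJ)/def2-SVP in the gas phase. Next come a -61.8 kcal/mol reaction energy in electronic energy between the separate, relaxed molecules of the two sides at M06-2X/6-31G(d)//B3LYP-D3(BJ)/def2-SVP in the gas phase and a -53.5 kcal/mol reaction energy in electronic energy between the separate, relaxed molecules of the two sides at M06-2X/def2-TZVP//B3LYP-D3(BJ)/def2-SVP in the gas phase. The following pair of values is a -65.3 kcal/mol reaction energy in electronic energy between the separate, relaxed molecules of the two sides at PBE0-D3(BJ)/def2-SVP//B3LYP-D3(BJ)/def2-SVP in the gas phase and a -61.9 kcal/mol reaction energy in electronic energy between the separate, relaxed molecules of the two sides at PBE0-D3(BJ)/def2-TZVP//B3LYP-D3(BJ)/def2-SVP in the gas phase. The remaining value is a -59.1 kcal/mol reaction energy in electronic energy between the separate, relaxed molecules of the two sides at ωB97X-D/6-311+G(d,p)//B3LYP-D3(BJ)/def2-SVP in the gas phase.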